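`C[C:9](C)=[C:2](N)/[C:1](C)=[C:5](\C)O`

Start with the drawing and read off what sits where. C9 carries two methyl groups and is double-bonded to C2. C2 bears an amino group and is joined to C1, which bears one methyl group. C1 is double-bonded to C5, and C5 holds a methyl group and a hydroxyl group. So you have a unit of four carbons in a row, each of them substituted and none of them carrying a hydrogen. Here is the step, with labels on the reacting atoms: `C[C:9](C)=[C:2](N)/[C:1](C)=[C:5](\C)O>>C[C:9]1(C)[C:2](N)=[C:1](C)[C:5]1(C)O`.

What has to happen? Compare the two sides. C5-C9 forms, and this new bond joins the two ends of the unit and closes a ring of four carbons: C9, C2, C1 and C5. C2-C9 drops to a single bond. C5-C1 drops to a single bond as well. C2-C1 rises to a double bond. Now count the double bonds: the left side has two, the right side has one. No atom leaves and none arrives. The amino group stays on C2, which now sits in the new double bond, and the methyl group on C1 sits on the other carbon of that double bond. Both ends keep their groups, so the new bond joins two carbons that each carry no hydrogen.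

What would you expect from this with no computer at hand? The forecaster reasoned that the electrons would simply reorganise within the four-carbon framework, so the path should run in one stage through a single transition state. The forecaster thought the closure would give up conjugation for a four-membered ring, and it reasoned that the reaction should therefore be uphill. The groups on C9 and C5 were expected to press against each other and against the neighbours on C1 and C2. The amino and hydroxyl groups were thought to offer the transition state no useful help. The forecaster concluded that the barrier should stay near that of an unassisted closure with groups like these. It expected the product to lie above the reactant, so the transition state should look like the ring and come late, with C5-C9 already short.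

Now follow the atoms along the path. Energies are given in electronic energy at B3LYP-D3(BJ)/def2-SVP in the gas phase, unless something else is named, and a barrier is counted from the minimum at the reactant end of the path. Bond orders are Wiberg bond orders in the IAO basis.

What is there to look at? Keep your eye on the gap between C5 and C9, the two atoms that the new bond will join. Take a point on the climb: at 25% of the stretch of the path in which the bonds change the electronic energy at B3LYP-D3(BJ)/def2-SVP in the gas phase is 24.6 kcal/mol above the minimum at the reactant end of the path, with C5-C9 at 2.62 Å (bond order 0.14).

Where is the top of the climb? The transition state lies at 59% of the stretch of the path in which the bonds change. And how high does it stand? The calculation finds a 34.5 kcal/mol barrier in electronic energy above the minimum at the reactant end of the path at B3LYP-D3(BJ)/def2-SVP in the gas phase. Beside it stands a 36.9 kcal/mol barrier in electronic energy above the minimum at the reactant end of the path at ωB97M-V/def2-TZVP//B3LYP-D3(BJ)/def2-SVP in the gas phase. The blind forecast of 42.0 kcal/mol for the barrier in electronic energy above the minimum at the reactant end of the path at B3LYP-D3(BJ)/def2-SVP in the gas phase was 7.5 kcal/mol too high. On the place of the saddle point along the path: the blind forecast that the transition state would be late does not hold: judged by how far the bond changes have come, the transition state is central. And in how many stages do the bonds move? The forecast that the path would run in one stage holds: along the path the bonds change in one stage.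

Go on past the saddle point and stay with the gap between C5 and C9. At 100% of the stretch of the path in which the bonds change the electronic energy at B3LYP-D3(BJ)/def2-SVP in the gas phase is 15.6 kcal/mol above the minimum at the reactant end of the path, with C5-C9 at 1.68 Å (bond order 0.85). At 100% of that stretch the path is not yet at its end: the energy there lies 9.4 kcal/mol above the minimum at the product end of the path. The calculation gives a reaction energy in electronic energy between the minima at the two ends of the path at B3LYP-D3(BJ)/def2-SVP in the gas phase that comes to 6.2 kcal/mol.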